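`C#[C:1][N:6](O)[C:5](N)=[O:9]`

A: Two bonds are at stake. C1-O9 forms and N6-C1 breaks. The ethynyl carbon C1 leaves the hydroxylated nitrogen N6 and ends on the carbonyl oxygen O9. The reactant is `C#[C:1][N:6](O)[C:5](N)=[O:9]`, the product `C#[C:1][O:9]/[C:5](N)=[N:6]/O`.

B: And the atom between them?

A: C5 stays bonded to both N6 and O9 throughout. As drawn, N6-C5 rises to a double bond and C5-O9 drops to a single bond. The amino group on C5 and the hydroxyl group on N6 are carried along unchanged.

B: Then the reacting atoms are C1, N6, C5 and O9. What shape do they take at the saddle point?

A: There they form a ring of four atoms.

B: How high is the barrier of such a shift, and how does the number depend on the level chosen? At which level were the structures found?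

A: The saddle point and the minima on both sides of it were optimised at B3LYP-D3(BJ)/def2-SVP; every other level is a single point on those structures. One convention before any energy: barriers are counted from the minimum at the reactant end of the path; unless something else is named they are given in electronic energy, in the gas phase, at B3LYP-D3(BJ)/def2-SVP.

B: Start with the level of the optimisation itself.

A: For the migration of C1 the calculation finds a barrier in electronic energy above the minimum at the reactant end of the path at B3LYP-D3(BJ)/def2-SVP in the gas phase that comes to 66.5 kcal/mol.

B: Now the same name without the dispersion term.

A: That single point yields a barrier in electronic energy above the minimum at the reactant end of the path at B3LYP/def2-SVP//B3LYP-D3(BJ)/def2-SVP in the gas phase that comes to 66.0 kcal/mol.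

B: And the third level?

A: It returns a barrier in electronic energy above the minimum at the reactant end of the path at M06-2X/def2-TZVP//B3LYP-D3(BJ)/def2-SVP in the gas phase that comes to 66.7 kcal/mol.

B: What of the energy between the two minima?

A: The level of the optimisation has a reaction energy in electronic energy between the minima at the two ends of the path at B3LYP-D3(BJ)/def2-SVP in the gas phase that comes to 24.4 kcal/mol. Next stands a reaction energy in electronic energy between the minima at the two ends of the path at B3LYP/def2-SVP//B3LYP-D3(BJ)/def2-SVP in the gas phase that comes to 23.8 kcal/mol. The third level has a reaction energy in electronic energy between the minima at the two ends of the path at M06-2X/def2-TZVP//B3LYP-D3(BJ)/def2-SVP in the gas phase that comes to 20.4 kcal/mol.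

B: Back to the barrier. By how much does each single point differ from the starting level?

A: In the same order, going from B3LYP-D3(BJ)/def2-SVP to B3LYP/def2-SVP//B3LYP-D3(BJ)/def2-SVP, in electronic energy in the gas phase, moves the barrier, counted from the minimum at the reactant end of the path, by 0.5 kcal/mol, which counts as about the same.

B: And the other one?

A: Going from B3LYP-D3(BJ)/def2-SVP to M06-2X/def2-TZVP//B3LYP-D3(BJ)/def2-SVP, in electronic energy in the gas phase, moves the barrier, counted from the minimum at the reactant end of the path, by 0.2 kcal/mol, which counts as about the same.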